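Which groups stand at the reacting atoms? In the ketene `O=[C:3]=[CH:8]Cl`, C8 bears a chlorine and a hydrogen, and its neighbour C3 bears only the ketene oxygen. In the aldehyde `[O:6]=[CH:2]C1CCC1`, C2 bears a cyclobutyl group and a hydrogen, and O6 is the carbonyl oxygen.

Which bonds have to change? C8-C2 forms and C3-O6 forms, while C8-C3 drops to a single bond and C2-O6 drops to a single bond. The product `O=[C:3]1[O:6][C@@H:2](C2CCC2)[C@H:8]1Cl` keeps the chlorine on C8 and the cyclobutyl group on C2. That product is drawn with a four-membered ring.

What should the climb cost? The forecaster reasoned that two neutral closed-shell partners would have to come together and lose freedom of movement. It reasoned that the transition state would be polarised and would have no solvent to support it. The forecaster expected the chlorine to bring the barrier down slightly.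

What should the whole step release? The forecaster reasoned that turning a carbon-carbon pi bond and a carbon-oxygen pi bond into two new single bonds should be strongly exothermic. It expected the four-membered ring to take back a good portion of that gain.

How high is the barrier, then? Energies are given in electronic energy at ωB97M-V/def2-TZVP//B3LYP-D3(BJ)/def2-SVP in the gas phase, unless something else is named, and a barrier is counted from the separated molecules. For this saddle point the calculation arrives at a barrier of 16.6 kcal/mol in electronic energy above the separated molecules at ωB97M-V/def2-TZVP//B3LYP-D3(BJ)/def2-SVP in the gas phase. The blind forecast of 27.0 kcal/mol for the barrier in electronic energy above the separated molecules at ωB97M-V/def2-TZVP//B3LYP-D3(BJ)/def2-SVP in the gas phase came out 10.4 kcal/mol too high.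

And what does the whole step release? The step closes with a reaction energy of -39.3 kcal/mol in electronic energy between the separate, relaxed molecules of the two sides at ωB97M-V/def2-TZVP//B3LYP-D3(BJ)/def2-SVP in the gas phase. The blind forecast of -22.0 kcal/mol for the reaction energy in electronic energy between the separate, relaxed molecules of the two sides at ωB97M-V/def2-TZVP//B3LYP-D3(BJ)/def2-SVP in the gas phase came out 17.3 kcal/mol too high.

Where does the count begin? The two partners also form a complex, a minimum of its own, and from there the climb comes to a barrier of 21.5 kcal/mol in electronic energy above the complex of the two partners at ωB97M-V/def2-TZVP//B3LYP-D3(BJ)/def2-SVP in the gas phase. The level of the geometries offers the same comparison of the two starting points. Counted from the complex of the two partners the barrier in electronic energy at B3LYP-D3(BJ)/def2-SVP in the gas phase is 7.2 kcal/mol higher than counted from the separated molecules. Keep basis-set superposition in mind: with a double-zeta basis, partners that sit close use each other's basis functions, so the complex and the saddle point both come out a few kcal/mol too low relative to the separated molecules.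

What do other levels make of the same structures? On the geometries optimised at B3LYP-D3(BJ)/def2-SVP, the saddle point's and those of the minima on both sides, the barrier in electronic energy above the separated molecules in the gas phase comes to 12.1 kcal/mol at B3LYP-D3(BJ)/def2-SVP, 10.7 kcal/mol at B3LYP-D3(BJ)/6-31G(d), 17.2 kcal/mol at M06-2X/6-311+G(d,p), 18.1 kcal/mol at ωB97X-D/6-311+G(d,p) and 16.6 kcal/mol at ωB97M-V/def2-TZVP. Each of these can also be read as a shift against the level of the geometries. In electronic energy in the gas phase, the change from B3LYP-D3(BJ)/def2-SVP to B3LYP-D3(BJ)/6-31G(d)//B3LYP-D3(BJ)/def2-SVP lowers the barrier, counted from the separated molecules, by 1.4 kcal/mol. Next, in electronic energy in the gas phase, the change from B3LYP-D3(BJ)/def2-SVP to M06-2X/6-311+G(d,p)//B3LYP-D3(BJ)/def2-SVP raises the barrier, counted from the separated molecules, by 5.1 kcal/mol. In the same comparison, in electronic energy in the gas phase, the change from B3LYP-D3(BJ)/def2-SVP to ωB97X-D/6-311+G(d,p)//B3LYP-D3(BJ)/def2-SVP raises the barrier, counted from the separated molecules, by 6.0 kcal/mol.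

What remains is the surrounding medium, with two continuum models for each of two solvents. Going from the gas phase to a conductor-like polarizable continuum model of acetonitrile at B3LYP-D3(BJ)/def2-SVP, in electronic energy, moves the barrier, counted from the separated molecules, by 0.0 kcal/mol, which counts as about the same, and going from the gas phase to the SMD (solvation model based on density) continuum model of acetonitrile at B3LYP-D3(BJ)/def2-SVP, in electronic energy, lowers the barrier, counted from the separated molecules, by 1.1 kcal/mol. Then the other solvent: going from the gas phase to a conductor-like polarizable continuum model of toluene at B3LYP-D3(BJ)/def2-SVP, in electronic energy, moves the barrier, counted from the separated molecules, by 0.1 kcal/mol, which counts as about the same, and going from the gas phase to the SMD (solvation model based on density) continuum model of toluene at B3LYP-D3(BJ)/def2-SVP, in electronic energy, moves the barrier, counted from the separated molecules, by 0.3 kcal/mol, which counts as about the same.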